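Let us look at the groups around the reacting atoms, as drawn in `C[C@@:4]1(c2ccoc2)[CH:7]=[CH:2][C:3]1=O>>C/[C:4](c1ccoc1)=[CH:7]\[CH:2]=[C:3]=O`. C4 carries a methyl group and a furan ring, and it is bonded to C3 on one side and to C7 on the other. C3 is the carbonyl carbon and holds the oxygen. C2 and C7 each bear one hydrogen and are joined by the drawn double bond. These four carbons make up the four-membered ring of the reactant. Reading across the arrow, C3-C4 breaks. C7-C4 rises to a double bond, C3-C2 rises to a double bond, and C2-C7 drops to a single bond. The step drawn here, read from left to right, is an electrocyclic ring opening of a cyclobutenone to a vinylketene.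

Now we ask for energies. The saddle point and the minima on both sides were optimised at B3LYP-D3(BJ)/def2-SVP, and every other level on our board is a single point on those structures. How high is the barrier of this step, and how far does the number differ from one level to the next? What does the reaction energy come to at each level?

One convention goes on the board now: what follows is electronic energy at B3LYP-D3(BJ)/def2-SVP in the gas phase wherever nothing else is named, with each barrier counted from the reactant at its lowest located minimum. For breaking C3-C4 the calculation finds a 22.6 kcal/mol barrier above the reactant at its lowest located minimum, in electronic energy at B3LYP-D3(BJ)/def2-SVP in the gas phase. Next on the board stands a 22.6 kcal/mol barrier above the reactant at its lowest located minimum, in electronic energy at B3LYP/6-31G(d)//B3LYP-D3(BJ)/def2-SVP in the gas phase. Beside it we write a 21.4 kcal/mol barrier above the reactant at its lowest located minimum, in electronic energy at B3LYP-D3(BJ)/def2-TZVP//B3LYP-D3(BJ)/def2-SVP in the gas phase. The row continues with a 24.3 kcal/mol barrier above the reactant at its lowest located minimum, in electronic energy at PBE0-D3(BJ)/def2-TZVP//B3LYP-D3(BJ)/def2-SVP in the gas phase. It closes with a 27.6 kcal/mol barrier above the reactant at its lowest located minimum, in electronic energy at ωB97M-V/def2-TZVP//B3LYP-D3(BJ)/def2-SVP in the gas phase.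

Now we turn to the product end of the path. We start this row with a reaction energy between the reactant and the product, each at its lowest located minimum, in electronic energy at B3LYP-D3(BJ)/def2-SVP in the gas phase that comes to -10.3 kcal/mol. Next to it goes a reaction energy between the reactant and the product, each at its lowest located minimum, in electronic energy at B3LYP/6-31G(d)//B3LYP-D3(BJ)/def2-SVP in the gas phase that comes to -10.3 kcal/mol. Then comes a reaction energy between the reactant and the product, each at its lowest located minimum, in electronic energy at B3LYP-D3(BJ)/def2-TZVP//B3LYP-D3(BJ)/def2-SVP in the gas phase that comes to -12.4 kcal/mol. After that we write a reaction energy between the reactant and the product, each at its lowest located minimum, in electronic energy at PBE0-D3(BJ)/def2-TZVP//B3LYP-D3(BJ)/def2-SVP in the gas phase that comes to -7.5 kcal/mol. The row closes with a reaction energy between the reactant and the product, each at its lowest located minimum, in electronic energy at ωB97M-V/def2-TZVP//B3LYP-D3(BJ)/def2-SVP in the gas phase that comes to -5.6 kcal/mol.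

Back to the barriers, each set against the level at which the geometries were optimised. Beginning at the top of the board, in electronic energy in the gas phase, the change from B3LYP-D3(BJ)/def2-SVP to B3LYP/6-31G(d)//B3LYP-D3(BJ)/def2-SVP moves the barrier, counted from the reactant at its lowest located minimum, by 0.0 kcal/mol, which counts as about the same. Next, in electronic energy in the gas phase, the change from B3LYP-D3(BJ)/def2-SVP to B3LYP-D3(BJ)/def2-TZVP//B3LYP-D3(BJ)/def2-SVP lowers the barrier, counted from the reactant at its lowest located minimum, by 1.2 kcal/mol. Then, in electronic energy in the gas phase, the change from B3LYP-D3(BJ)/def2-SVP to PBE0-D3(BJ)/def2-TZVP//B3LYP-D3(BJ)/def2-SVP raises the barrier, counted from the reactant at its lowest located minimum, by 1.7 kcal/mol. And at the end of the row, in electronic energy in the gas phase, the change from B3LYP-D3(BJ)/def2-SVP to ωB97M-V/def2-TZVP//B3LYP-D3(BJ)/def2-SVP raises the barrier, counted from the reactant at its lowest located minimum, by 5.0 kcal/mol.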